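Student: Which bonds change when this ring opens, and what does the calculation give for the barrier of the step?

Tutor: Start with the bonds between the labelled atoms of `C[C@H:2]1[S:6][CH:8]=[C:4]1C(F)F>>C/[CH:2]=[C:4](\C(F)F)[CH:8]=[S:6]`. The step drawn here, read from left to right, is a four-electron ring opening of a 2H-thiete. S6-C2 breaks, and no bond forms between atoms that were apart. The reactant is a four-membered ring of S6, C2, C4 and C8, with its one double bond between C4 and C8. C2 is a stereocentre bearing a methyl group and a hydrogen, C4 bears a difluoromethyl group, and C8 bears a hydrogen. The product is an open chain with sulfur at its end. S6-C8 rises to a double bond, C4-C2 rises to a double bond, and C8-C4 drops to a single bond. On the new C4-C2 double bond, the methyl group and the difluoromethyl group are drawn on the same side.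

Every structure stays as optimised in the gas phase; a solvent model changes the energy alone; a barrier is counted from the reactant at its lowest located minimum; the level is B3LYP-D3(BJ)/def2-SVP throughout, and the kind of energy is electronic. For this step the calculation gives a barrier of 21.3 kcal/mol in the gas phase and of 20.8 kcal/mol in a conductor-like polarizable continuum model of toluene, and the shift is -0.5 kcal/mol. Looking at all 106 counted steps of this class, the shift of the barrier has -0.6 kcal/mol as its median and -1.1 kcal/mol to -0.1 kcal/mol as the span of eight in ten; this step is one of the counted; it lies within that span. For a further step that belongs to this class, its barrier in the gas phase less 0.6 kcal/mol stands for the one in the conductor-like model of toluene; the margin on that is 0.5 kcal/mol (so far does the span reach from its median); the margin is on the shift alone, not on how true the continuum model is; more than half of the median shift is margin here (0.5 kcal/mol of 0.6 kcal/mol): the direction carries to a further step, the size much less so. With this step's own numbers the rule reads 21.3 kcal/mol less 0.6 kcal/mol, or 20.7 kcal/mol, beside 20.8 kcal/mol computed in the conductor-like model of toluene; the gap, 0.1 kcal/mol, lies inside the margin; without the 0.6 kcal/mol of the rule the gap is 0.5 kcal/mol.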